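I start with the drawing: `C[Si](C)(C)[C@H:1]1[C:7](=O)[CH:9]=[C:2]1C1OCCO1>>C[Si](C)(C)/[CH:1]=[C:2](/C1OCCO1)[CH:9]=[C:7]=O`. C1 carries a trimethylsilyl group and one hydrogen. C2 carries a dioxolane ring. C7 is the carbonyl carbon, bonded to both C1 and C9. C9 carries one hydrogen and is double-bonded to C2. I count the ring of the reactant: C1, C7, C9, C2, four carbons. On the right of the arrow that ring is gone. One bond breaks as drawn, and I mark it: C7-C1 breaks. Then I go round the remaining atoms. C2-C1 rises to a double bond. C9-C2 drops to a single bond. C7-C9 rises to a double bond. C7 keeps its oxygen and now ends the chain. As drawn, from left to right, this step is an electrocyclic ring opening of a cyclobutenone to a vinylketene.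

That settles the bonds. Now the energies. The saddle point and the minima on both sides were optimised at B3LYP-D3(BJ)/def2-SVP, and I stay with those structures throughout. Every other level is a single point on them. I have three questions. How high is the barrier? What is the energy of the right side against the left? How far do these numbers differ from level to level? Barriers are counted from the reactant at its lowest located minimum; unless something else is named they are given in electronic energy, in the gas phase, at B3LYP-D3(BJ)/def2-SVP. I begin with the level of the geometries. The ring opening faces a barrier of 23.6 kcal/mol in electronic energy above the reactant at its lowest located minimum at B3LYP-D3(BJ)/def2-SVP in the gas phase. For the two ends I write down a reaction energy in electronic energy between the separate, relaxed molecules of the two sides at B3LYP-D3(BJ)/def2-SVP in the gas phase that comes to -4.1 kcal/mol.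

Next I change the basis set and leave the structures alone. The same saddle point now stands at a barrier of 20.8 kcal/mol in electronic energy above the reactant at its lowest located minimum at B3LYP-D3(BJ)/def2-TZVP//B3LYP-D3(BJ)/def2-SVP in the gas phase. The two ends give a reaction energy in electronic energy between the separate, relaxed molecules of the two sides at B3LYP-D3(BJ)/def2-TZVP//B3LYP-D3(BJ)/def2-SVP in the gas phase that comes to -7.2 kcal/mol. I note the shift. Set against B3LYP-D3(BJ)/def2-SVP, B3LYP-D3(BJ)/def2-TZVP//B3LYP-D3(BJ)/def2-SVP lowers the barrier, counted from the reactant at its lowest located minimum, by 2.8 kcal/mol, both in electronic energy in the gas phase.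

Last I keep that basis set and change the functional. The same saddle point now comes out with a barrier of 23.6 kcal/mol in electronic energy above the reactant at its lowest located minimum at PBE0-D3(BJ)/def2-TZVP//B3LYP-D3(BJ)/def2-SVP in the gas phase. For the two ends I write down a reaction energy in electronic energy between the separate, relaxed molecules of the two sides at PBE0-D3(BJ)/def2-TZVP//B3LYP-D3(BJ)/def2-SVP in the gas phase that comes to -1.9 kcal/mol. One shift remains to note. Set against B3LYP-D3(BJ)/def2-SVP, PBE0-D3(BJ)/def2-TZVP//B3LYP-D3(BJ)/def2-SVP moves the barrier, counted from the reactant at its lowest located minimum, by 0.0 kcal/mol, which counts as about the same, both in electronic energy in the gas phase.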